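Study notes, reading the drawing. In the diene `N#C[c:5]1[cH:3][cH:4]o[cH:8]1`, a furan, the cyano group sits on C5, and C5 is the direct neighbour of the reacting carbon C8; the other reacting carbon, C4, has C3 as its neighbour, and C4 and C8 are each attached to the ring oxygen and carry one hydrogen. In the partner `C[C:7]([N+](=O)[O-])=[CH2:9]`, C7 carries a methyl group and a nitro group, and the other end of its double bond, C9, is a bare methylene end. The product is `C[C@:7]1([N+](=O)[O-])[C@H:8]2O[C@H:4]([CH:3]=[C:5]2C#N)[CH2:9]1`.

The step drawn here, read from left to right, is a Diels-Alder reaction.

Two bonds form: C4-C9 and C8-C7. No bond breaks. C4-C3 drops to a single bond, C5-C8 drops to a single bond, C9-C7 drops to a single bond, and C3-C5 rises to a double bond. The product is bicyclic: a six-membered carbon ring runs C4, C3, C5, C8, C7, C9, and the oxygen bridges C4 and C8. C7 now bears the methyl group, the nitro group, C8 and C9, with no hydrogen on it. C9 is a methylene between C4 and C7. The new double bond has one hydrogen on C3 and the cyano group on C5. Three stereocentres are drawn: C4, C7 and C8.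

The geometries come from B3LYP-D3(BJ)/def2-SVP and stay the same at both levels; the energies are electronic, in the gas phase; a reaction energy is the difference between the separate, relaxed molecules of the two sides. The reaction energy of this step is -10.7 kcal/mol at M06-2X/def2-TZVP, -14.7 kcal/mol at ωB97M-V/def2-TZVP: the reaction energy shifts by -4.0 kcal/mol. In this class, with 4,069 steps counted, the median shift is -2.7 kcal/mol and eight of ten fall between -4.1 kcal/mol and -1.8 kcal/mol; this step, one of those counted, lies inside that span. For a further step in this class, its reaction energy at M06-2X/def2-TZVP less 2.7 kcal/mol stands for the one at ωB97M-V/def2-TZVP; the margin is 1.4 kcal/mol, that span's farthest reach from its median; such a margin covers the move from one level to the other and says nothing of the error left at the second. On this step: -10.7 kcal/mol less 2.7 kcal/mol gives -13.4 kcal/mol; the value computed at ωB97M-V/def2-TZVP is -14.7 kcal/mol; the difference, 1.3 kcal/mol, is inside the margin.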